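`C/[CH:5]=[C:9](\N)[CH:4]([OH:1])[OH:3]`

Student: When this molecule falls apart into three fragments, what happens to its bonds along the way, and how high is the hill?

Start with the ring of atoms in which the bonds change. It has five members: C4, H4, H5, C5 and C9. In the reactant `C/[CH:5]=[C:9](\N)[CH:4]([OH:1])[OH:3]` four of its five sides are already bonds. C4 carries H4 and two hydroxyl groups, with oxygens O1 and O3. C4 is joined to C9, the carbon that bears the amino group. C9 is doubly bonded to C5, and C5 carries H5 and a methyl group. The fifth side, between H4 and H5, is open.

Now read the products. They are `[H]/[O+:1]=[C-:4]\[OH:3]`, `C[C:5]#[C:9]N` and `[H][H]`. To get there, H4-H5 forms. C4-H4 breaks, C5-H5 breaks and C4-C9 breaks. The two carbons C9 and C5 stay joined and are drawn with a triple bond in the alkyne fragment. C4 leaves with its two oxygens and nothing else, and C4-O1 rises from a single to a double bond as drawn.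

That leaves the questions which the drawing alone cannot settle. Where do the atoms stand at the two ends of the stretch in which the bonds change? Do the two hydrogens give up their carbons as they find each other? Where on that stretch does the transition state lie? How high is the barrier?

Two conventions are needed. On the bonds, by bond order is meant the Wiberg bond order in the IAO basis. On the energies, barriers are counted from the minimum at the reactant end of the path; unless something else is named they are given in electronic energy, in the gas phase, at B3LYP-D3(BJ)/def2-SVP.

Look at the reactant end, and keep an eye on the gap between the two hydrogens and on the four sides of the ring around it. The calculation places this point as follows: 1% into the stretch of the path in which the bonds change, the electronic energy at B3LYP-D3(BJ)/def2-SVP in the gas phase stands at 49.6 kcal/mol above the minimum at the reactant end of the path; H4-H5 is 1.75 Å long (bond order 0.01), C4-H4 is 1.10 Å long (0.91), C5-H5 is 1.11 Å long (0.90), C4-C9 is 1.81 Å long (0.83).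

Next comes the question of how the loss of H5 from C5 relates to the making of the hydrogen molecule. The calculation finds that along the path C5-H5 and H4-H5 change together. As for the course as a whole, along the path the bonds change in one stage.

Then the top of the hill. According to the calculation, the transition state comes at 52% of the stretch of the path in which the bonds change. For its height the calculation gives a 130.3 kcal/mol barrier in electronic energy above the minimum at the reactant end of the path at B3LYP-D3(BJ)/def2-SVP in the gas phase. On the same geometries it gives a 135.6 kcal/mol barrier in electronic energy above the minimum at the reactant end of the path at ωB97M-V/def2-TZVP//B3LYP-D3(BJ)/def2-SVP in the gas phase.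

Finally go to the product end and look at the same four distances again, above all at the pair of hydrogens and at the link between C4 and C9. The calculation gives this picture of the separating fragments: 97% into the stretch of the path in which the bonds change, the electronic energy at B3LYP-D3(BJ)/def2-SVP in the gas phase stands at 119.0 kcal/mol above the minimum at the reactant end of the path; H4-H5 is 0.78 Å long (bond order 0.94), C4-H4 is 2.15 Å long (0.05), C5-H5 is 2.68 Å long (0.01), C4-C9 is 2.39 Å long (0.11).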